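How far have the two new bonds come at the saddle point where a carbon-nitrogen-sulfur unit adds across a vinyl group? The reaction as drawn is `c1ccc([C:5]#[N+:3][S-:7])cc1.Fc1ccccc1[CH:4]=[CH2:6]>>Fc1ccccc1[C@@H:4]1[C:5](c2ccccc2)=[N:3][S:7][CH2:6]1`. The step drawn here, read from left to right, is a 1,3-dipolar cycloaddition of a nitrile sulfide to an alkene. Partner A is `[S-:7][N+:3]#[C:5]c1ccccc1`, which bears N3, C5 and S7, and partner B is `[CH2:6]=[CH:4]c1ccccc1F`, which bears C4 and C6.

In partner A, N3 carries a formal positive charge and S7 a formal negative one. C5 bears a phenyl group. In partner B, C4 bears a phenyl ring with fluorine ortho to the point of attachment, and C6 is the methylene end. Two bonds form, C5-C4 and S7-C6. The product is a five-membered ring that holds one nitrogen and one sulfur. C4-C6 drops to a single bond, and C5-N3, drawn triple in partner A, is drawn double in the product. This drawing leaves several questions open. Do the bonds change in one stage, or does an intermediate lie between the two ends? How far has each new bond come at the saddle point? Does either partner pass electrons to the other?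

The optimised saddle point has 2.25 Å for C5-C4 and 2.55 Å for S7-C6 at the transition state. The finished ring has C5-C4 at 1.54 Å at the product end of the path and S7-C6 at 1.85 Å. To put the progress of each bond on a common scale, by bond order is meant the Wiberg bond order in the IAO basis, by charge the IAO charge, at B3LYP-D3(BJ)/def2-SVP. C5-C4 stands at 30% of its change in bond order at the transition state, and S7-C6 stands at 36% of its change in bond order. The multiple bonds of the two partners show a bond order of 2.14 for C5-N3 and a bond order of 1.54 for C4-C6. On average the two forming bonds stand at 33% of their change in bond order, and the saddle point is early. As for the course of the path, along the path the bonds change in one stage, with a synchronicity of 0.91 at the transition state.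

Which partner gives electrons? Among the frontier orbitals, the gap from the HOMO of partner A to the LUMO of partner B at B3LYP-D3(BJ)/def2-SVP, 4.4 eV, and the gap from the HOMO of partner B to the LUMO of partner A at B3LYP-D3(BJ)/def2-SVP, 4.4 eV, are about the same. The charge on the fragments at the saddle point gives a direction: partner A has given up 0.06 e of charge at the transition state, and partner B has taken up 0.06 e of charge at the transition state. Within partner A, S7 carries -0.11 e on S7 at the reactant end of the path and 0.06 e on S7 at the transition state.

What remains is the energy of the step, from the climb to the saddle point through to the ring. For these numbers, the setting, unless another is named: electronic energy, ωB97M-V/def2-TZVP//B3LYP-D3(BJ)/def2-SVP, the gas phase, with a barrier measured from the complex of the two partners. The climb to the saddle point comes out as a 15.5 kcal/mol barrier at ωB97M-V/def2-TZVP//B3LYP-D3(BJ)/def2-SVP in the gas phase, in electronic energy, above the complex of the two partners. Where does the step end? The calculation places the ring at a reaction energy of -41.2 kcal/mol at ωB97M-V/def2-TZVP//B3LYP-D3(BJ)/def2-SVP in the gas phase, in electronic energy, between the minima at the two ends of the path.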